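Start with what sits on the reacting atoms in `C[CH:9]=[C:4]=O` and `FC(F)C[CH:5]=[O:8]`. In the ketene, C9 carries a methyl group and one hydrogen and is double-bonded to C4. C4 carries no hydrogen, and its other double bond goes to the ketene oxygen. In the aldehyde, C5 holds one hydrogen, the double bond to O8 and a methylene group, and the two fluorines sit on the carbon next to that methylene group.

The product as drawn is `C[C@@H:9]1[C:4](=O)[O:8][C@H:5]1CC(F)F`. The ring in this product has four atoms, and an ester group is part of that ring. Around the ring run C9, C4, O8 and C5, and C5 is joined back to C9. The methyl group stays on C9, the fluorinated chain stays on C5, and both of these carbons are drawn with a defined configuration.

Laying the two sides next to each other gives the list of changes. C9-C5 forms, joining the methyl-bearing carbon to the aldehyde carbon. C4-O8 forms, joining the ketene carbon to the aldehyde oxygen. C9-C4 drops to a single bond, and C5-O8 drops to a single bond. C4 keeps its double bond to its own oxygen, which becomes the carbonyl of the ester group.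

That leaves three things open. How high is the climb? Where along the path does the transition state lie? And do C9-C5 and C4-O8 change together or one after the other?

Following the path takes a scale for the bonds and a scale for the energy. On the bond side, bond orders are Wiberg bond orders in the IAO basis. On the energy side, unless something else is named, an energy here is an electronic energy at B3LYP-D3(BJ)/def2-SVP in the gas phase, and a barrier is counted from the complex of the two partners.

The spot to look at is the top of the climb, and the things to read there are the two gaps between the partners, C9 to C5 and C4 to O8. At 36% of the stretch of the path in which the bonds change the electronic energy at B3LYP-D3(BJ)/def2-SVP in the gas phase is 23.5 kcal/mol above the complex of the two partners, with C9-C5 at 2.31 Å (bond order 0.33), C4-O8 at 1.80 Å (0.43). As for the place of the saddle point, the transition state comes at 36% of the stretch of the path in which the bonds change, and judged by how far the bond changes have come, the transition state is early. For the height, the step has a barrier in electronic energy above the complex of the two partners at B3LYP-D3(BJ)/def2-SVP in the gas phase that comes to 23.5 kcal/mol. Right beside it stands a barrier in electronic energy above the complex of the two partners at ωB97M-V/def2-TZVP//B3LYP-D3(BJ)/def2-SVP in the gas phase that comes to 26.4 kcal/mol.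

Now for the timing of the two new bonds. C9-C5 is half changed at 47% of the stretch of the path in which the bonds change, and C4-O8 is half changed at 41% of that stretch. Does the path stop at an intermediate anywhere on the way to the ring? The path runs in one stage.

The last place to look is the product end of the stretch, at the same two distances. At 97% of the stretch of the path in which the bonds change the electronic energy at B3LYP-D3(BJ)/def2-SVP in the gas phase is 11.0 kcal/mol below the complex of the two partners, with C9-C5 at 1.63 Å (bond order 0.93), C4-O8 at 1.39 Å (0.97).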